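`C[C:4]([CH3:8])=[CH:10][CH-:2][N+:6]#[C:5]C#N>>C[C:4](=[CH2:8])/[CH:10]=[CH:2]\[N:6]=[CH:5]\C#N`

`C[C:4]([CH3:8])=[CH:10][CH-:2][N+:6]#[C:5]c1ccc(F)cc1>>C[C:4](=[CH2:8])/[CH:10]=[CH:2]\[N:6]=[CH:5]\c1ccc(F)cc1`

One class holds both reactions shown: taken from left to right as drawn, either one is a [1,6] shift of hydrogen from a methyl group, cis to the dipole on the far carbon of the vinyl group, to the nitrile carbon of a C-vinyl nitrile ylide, giving a 2-azatriene.

Same in both members: the labelled chain C8, C4, C10, C2, N6, C5, with H8 on C8 and a second methyl group on C4. Left-hand side of each: the ylide, with C4 double-bonded to C10, a formal negative charge on C2, a formal positive charge on N6, and a triple bond from N6 to C5. Right-hand side of each: the azatriene, with a double bond from N6 to C5 and no formal charges. H8-C5 forms and H8-C8 breaks, and C8 ends up as a terminal methylene. C8-C4 rises to a double bond, C10-C2 rises to a double bond, and C4-C10 drops to a single bond. The one changed group is the one on C5: a cyano group in the cyano member, a 4-fluorophenyl group in the 4-fluorophenyl member. On the left-hand side it sits directly on C5, an atom whose bonds change, with N6 as the other neighbour of C5. On the right-hand side it is on C5 again, and C5 now also carries the former H8. In the 4-fluorophenyl member the fluorine stands on the ring carbon opposite the one attached to C5.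

A reaction energy is, for both members, the difference between the reactant and the product, each at its lowest located minimum, left-hand side subtracted from right-hand side; what is compared throughout is the electronic reaction energy in the gas phase; reaction energies are ranked with their signs, the more negative being the lower, and not ranked at 1.0 kcal/mol or less apart; reactants and products keep the structures optimised at B3LYP-D3(BJ)/def2-SVP, at whichever level their energy is computed.

The cyano member has a reaction energy of -24.0 kcal/mol at M06-2X/def2-TZVP, the 4-fluorophenyl member one of -26.6 kcal/mol: the 4-fluorophenyl member is lower in reaction energy by 2.6 kcal/mol.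

At ωB97M-V/def2-TZVP the reaction energy of the cyano member is -24.8 kcal/mol and that of the 4-fluorophenyl member -27.3 kcal/mol; the difference comes to 2.5 kcal/mol, and the lower value belongs to the 4-fluorophenyl member.

Subtracting the cyano member's reaction energy from the 4-fluorophenyl member's gives the energy of a formal exchange: the 4-fluorophenyl member's reaction forwards, the cyano member's backwards.

From M06-2X/def2-TZVP to ωB97M-V/def2-TZVP, -0.8 kcal/mol is the shift of the cyano member's reaction energy and -0.7 kcal/mol that of the 4-fluorophenyl member's; the difference reads -2.6 kcal/mol at M06-2X/def2-TZVP and -2.5 kcal/mol at ωB97M-V/def2-TZVP and so changes by 0.1 kcal/mol.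

For 123 counted pairs from 113 reactions of the class, the median shift of a reaction energy is 1.0 kcal/mol in size, the median change of a difference 0.4 kcal/mol; eight in ten differences change by 0.6 kcal/mol or less; of 85 pairs with a lower member at M06-2X/def2-TZVP, that member is still the lower at ωB97M-V/def2-TZVP in 70, the other one in none, and the call is too close in 15; the pairs counted for the class include this pair.

In the case of one more pair from this class, the difference at ωB97M-V/def2-TZVP can be put equal to the one at M06-2X/def2-TZVP, a rule that is off by 0.6 kcal/mol or less eight times out of ten; the ranking is kept in 70 of 85 ranked pairs; single reaction energies are shifted at least twice as much, 1.0 kcal/mol against 0.4 kcal/mol in the median; what is measured is the change of level, not the error of either level.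

The rule, applied to this pair, misses by 0.1 kcal/mol, within the 0.6 kcal/mol allowed; and the 4-fluorophenyl member keeps the lower reaction energy from M06-2X/def2-TZVP to ωB97M-V/def2-TZVP.

How often such an estimate holds was counted on some computed cases of the class; for further cases it may hold less often.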